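`[Pd+:1]<-1([c:4]2ccc3c(c2)sc(NC(=O)Nc2ccc(cc2)C(OC)=O)n3)(<-[P:2](C)(C)C)(<-[CH2:3]=[CH2:6]1)<-[P:5](C)(C)C`

Start with what stays put. The fused benzene and thiazole rings come through the step intact, the urea chain still hangs off the thiazole ring, and the far benzene ring keeps its methyl ester. All the action sits around Pd1 and C4, the carbon of the fused benzene ring that is bonded to the metal. Here is the step. `[Pd+:1]<-1([c:4]2ccc3c(c2)sc(NC(=O)Nc2ccc(cc2)C(OC)=O)n3)(<-[P:2](C)(C)C)(<-[CH2:3]=[CH2:6]1)<-[P:5](C)(C)C>>[Pd+:1]1(<-[P:5](C)(C)C)(<-[P:2](C)(C)C)<-[c:4]2(ccc3c(c2)sc(n3)NC(Nc2ccc(cc2)C(OC)=O)=O)[CH2:6][CH2:3]1`

Energies and geometries were produced by a neural network potential, OrbMol v2. Now the reading of the drawing, the part I want to be able to do unaided. What happens here is the shift of an aryl carbon from cationic palladium to a bound alkene. Pd1 holds the aryl group through C4, and it holds the alkene through C3 and C6, which are bonded to each other. The ligands on Pd1 at the start include two trimethylphosphine ligands. P2 and P5 stay on Pd1 from start to end. An arrow shows a ligand atom that lends electrons to the metal, and neighbouring carbons with arrows are held side-on as one unit. The complex holds a single positive charge in all, and the counterion was left out.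

Then the atoms that move. In the drawing C4-C6 forms while Pd1-C6 breaks and Pd1-C4 loosens. C4 stays on Pd1 at the end in a looser hold, drawn as an arrow. At the end C6 sits between C3 and C4, C3 is bonded to Pd1, and the former alkene carbons are joined by a single bond.

The drawing leaves some things open. Which atoms lie opposite each other on Pd1, and did anyone compute another arrangement? On Pd1, C4 lies opposite P5 at the start and C3 opposite P2 at the end, and no rearranged form was examined. How does the alkene lie at the start, and is turning it part of the bill? At the start the alkene already lies in the plane of the other ligands, and the cost of turning it from an upright form is not counted.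

On to the shape at the three points. How far along is the new carbon-carbon bond at the transition state? C4-C6 moves from 2.62 Å through 2.06 Å in the transition state to 1.52 Å. Does the aryl carbon loosen its hold on the way there? Pd1-C4 is 2.06 Å before the step and 2.15 Å at the transition state. What about C6, the alkene carbon being handed over? At the saddle point Pd1-C6 stands at 2.33 Å; it is 2.38 Å before the step and 2.70 Å after the step. And its partner on the metal? Pd1-C3 passes from 2.13 Å at the saddle to 2.06 Å after the step. Is the alkene's own bond stretched at the top? C3-C6 reads 1.41 Å at the saddle, against 1.35 Å before the step and 1.52 Å after the step. Do the phosphines feel any of this? Take P5 first. Pd1-P5 runs from 2.41 Å before the step to 2.32 Å at the saddle point and to 2.24 Å after the step. And P2? Pd1-P2 comes to 2.34 Å in the transition state, against 2.29 Å before the step and 2.41 Å after the step. Does the angle between them open? The angle P5-Pd1-P2 runs from 95° through 96° in the transition structure to 99°.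

Then the energies. OrbMol v2 was fitted to ωB97M-V/def2-TZVPD; a small network taught at that level on like steps corrected its electronic energies. I keep the energy figures together below. Values are gas-phase electronic energy, counted from the first minimum. The path goes over a saddle point 6.2 kcal/mol above the start. One starting conformer underlies the barrier. The end lies 20.8 kcal/mol below the start. The last line of my notes on this step reads 27.0 kcal/mol for the reverse step.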